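Student: How high is the barrier of this step, and what number does each other level of theory give for it?

Tutor: Start with the drawing: `C/[CH:4]=[CH:9]/C1OCCO1.C[C:7](=[O:10])[O:1][OH:6]>>C[C@H:4]1[C@H:9](C2OCCO2)[O:6]1.C[C:7]([OH:10])=[O:1]`. C4 carries a methyl group, and C9 carries a five-membered ring with two oxygens in it, attached through the carbon that lies between those oxygens. C4 and C9 share the double bond. In the other molecule, O6 carries H6 and is joined to O1. O1 sits on C7, which also carries a methyl group and O10 as its carbonyl oxygen.

As drawn, from left to right, this step is an epoxidation of an alkene by a peracid (the Prilezhaev reaction).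

Read across the arrow. C4-O6 and C9-O6 form, and C4, C9 and O6 make a three-membered ring in the product. O6-O1 breaks, O6-H6 breaks, and H6-O10 forms. C4-C9 drops to a single bond, C7-O10 drops to a single bond, and O1-C7 rises to a double bond.

The saddle point of this step and the minima on both sides were optimised at B3LYP-D3(BJ)/def2-SVP, and every other level that comes up here is a single point on those geometries. How high does the saddle point lie at the level of its own optimisation, and what does each other level give for it?

Energies are given in electronic energy at B3LYP-D3(BJ)/def2-SVP in the gas phase and a barrier is counted from the separated molecules, unless something else is named. The step carries an 8.5 kcal/mol barrier at B3LYP-D3(BJ)/def2-SVP in the gas phase, in electronic energy, above the separated molecules. The reaction as a whole comes to a reaction energy of -51.1 kcal/mol at B3LYP-D3(BJ)/def2-SVP in the gas phase, in electronic energy, between the separate, relaxed molecules of the two sides.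

Now hold the basis set and change the functional. What barrier does that give? The calculation has a 12.7 kcal/mol barrier at PBE0-D3(BJ)/def2-SVP//B3LYP-D3(BJ)/def2-SVP in the gas phase, in electronic energy, above the separated molecules. Beside it stands a reaction energy of -56.1 kcal/mol at PBE0-D3(BJ)/def2-SVP//B3LYP-D3(BJ)/def2-SVP in the gas phase, in electronic energy, between the separate, relaxed molecules of the two sides. Set against B3LYP-D3(BJ)/def2-SVP, PBE0-D3(BJ)/def2-SVP//B3LYP-D3(BJ)/def2-SVP raises the barrier, counted from the separated molecules, by 4.2 kcal/mol; both barriers are in electronic energy in the gas phase.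

Next, hold that functional and change the basis set. What does the saddle point show then? The step now carries a 15.5 kcal/mol barrier at PBE0-D3(BJ)/def2-TZVP//B3LYP-D3(BJ)/def2-SVP in the gas phase, in electronic energy, above the separated molecules. For the whole reaction there is a reaction energy of -52.7 kcal/mol at PBE0-D3(BJ)/def2-TZVP//B3LYP-D3(BJ)/def2-SVP in the gas phase, in electronic energy, between the separate, relaxed molecules of the two sides. Set against B3LYP-D3(BJ)/def2-SVP, PBE0-D3(BJ)/def2-TZVP//B3LYP-D3(BJ)/def2-SVP raises the barrier, counted from the separated molecules, by 7.0 kcal/mol; both barriers are in electronic energy in the gas phase.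

Three levels remain, each with a functional and a basis set of its own. What does ωB97X-D/6-311+G(d,p) give? The computed step has a 17.8 kcal/mol barrier at ωB97X-D/6-311+G(d,p)//B3LYP-D3(BJ)/def2-SVP in the gas phase, in electronic energy, above the separated molecules, and the reaction has a reaction energy of -55.0 kcal/mol at ωB97X-D/6-311+G(d,p)//B3LYP-D3(BJ)/def2-SVP in the gas phase, in electronic energy, between the separate, relaxed molecules of the two sides. Set against B3LYP-D3(BJ)/def2-SVP, ωB97X-D/6-311+G(d,p)//B3LYP-D3(BJ)/def2-SVP raises the barrier, counted from the separated molecules, by 9.3 kcal/mol; both barriers are in electronic energy in the gas phase.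

And ωB97M-V/def2-TZVP, with its related name? Here the step carries a 20.7 kcal/mol barrier at ωB97M-V/def2-TZVP//B3LYP-D3(BJ)/def2-SVP in the gas phase, in electronic energy, above the separated molecules, and the reaction has a reaction energy of -52.6 kcal/mol at ωB97M-V/def2-TZVP//B3LYP-D3(BJ)/def2-SVP in the gas phase, in electronic energy, between the separate, relaxed molecules of the two sides. Set against B3LYP-D3(BJ)/def2-SVP, ωB97M-V/def2-TZVP//B3LYP-D3(BJ)/def2-SVP raises the barrier, counted from the separated molecules, by 12.2 kcal/mol; both barriers are in electronic energy in the gas phase.

That leaves M06-2X/6-31G(d). What does it give for the saddle point? The step there carries a 21.5 kcal/mol barrier at M06-2X/6-31G(d)//B3LYP-D3(BJ)/def2-SVP in the gas phase, in electronic energy, above the separated molecules, and the reaction has a reaction energy of -57.2 kcal/mol at M06-2X/6-31G(d)//B3LYP-D3(BJ)/def2-SVP in the gas phase, in electronic energy, between the separate, relaxed molecules of the two sides. Set against B3LYP-D3(BJ)/def2-SVP, M06-2X/6-31G(d)//B3LYP-D3(BJ)/def2-SVP raises the barrier, counted from the separated molecules, by 13.0 kcal/mol; both barriers are in electronic energy in the gas phase.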